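Phenyl member: `C[n:1]1[n:6][n:4][c:3](-c2ccccc2-c2ccccc2)[n:8]1>>C[N-:1][N+:8]#[C:3]c1ccccc1-c1ccccc1.[N:6]#[N:4]`

Acetoxy member: `CC(=O)Oc1ccccc1-[c:3]1[n:4][n:6][n:1](C)[n:8]1>>CC(=O)Oc1ccccc1[C:3]#[N+:8][N-:1]C.[N:4]#[N:6]`

As drawn, from left to right, either reaction is a loss of dinitrogen from a 2-substituted tetrazole to a nitrile imine.

Same in both: the core. It is a tetrazole, a five-membered ring of four nitrogens and one carbon, C3. N1 carries a methyl group and is bonded to N6 and N8; N6 is bonded to N4, N4 to C3, and C3 to N8. C3 also carries a benzene ring, attached directly.

The bond changes are the same for the phenyl member and the acetoxy member. Two bonds break, C3-N4 and N1-N6, and the drawing has no bond forming. Those two cuts release N4 and N6 as dinitrogen, drawn with a triple bond between them. The other product keeps C3, N8 and N1 as an open chain. C3 is triple-bonded to N8, which bears a formal plus charge, and N1 bears a formal minus charge and keeps its methyl group. That chain is the nitrile imine, with the benzene ring still on C3.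

The one difference is the group on that benzene ring, on the ring carbon next to the one bonded to C3. In the phenyl member it is a second benzene ring, joined through a carbon-carbon bond. In the acetoxy member it is an acetoxy group, joined through its ester oxygen. In both members this group sits further off, on neither a reacting atom nor a neighbour of one, and it is drawn unchanged in the product.

One set of geometries, from B3LYP-D3(BJ)/def2-SVP, serves both kinds of energy, and the harmonic frequencies come from there too; which barrier is the lower is said only for gaps over 1.0 kcal/mol; the barriers are given at B3LYP-D3(BJ)/def2-SVP, in the gas phase, all of them; for either member a barrier is the height above the reactant at its lowest located minimum; 298.15 K and 1 atm, ideal gas, are the conditions of the free energies.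

The phenyl member's barrier stands at 41.6 kcal/mol and the acetoxy member's at 43.7 kcal/mol in electronic energy, a gap of 2.1 kcal/mol with the phenyl member as the lower.

In free energy the calculation gives 36.9 kcal/mol for the phenyl member and 38.8 kcal/mol for the acetoxy member; the gap is 1.9 kcal/mol, and the lower barrier is the phenyl member's.

The barriers move by -4.7 kcal/mol for the phenyl member and by -4.9 kcal/mol for the acetoxy member between electronic energy and free energy; taken as the acetoxy member's barrier less the phenyl member's, the gap is +2.1 kcal/mol in electronic energy and +1.9 kcal/mol in free energy, a move of 0.2 kcal/mol.

Across 46 counted pairs of 46 reactions in this class, the sizes of the moves have these medians: 4.7 kcal/mol for a barrier, 0.2 kcal/mol for a gap; for eight of ten gaps the move is 0.6 kcal/mol or less; of the 30 pairs whose gap is called in electronic energy, the order in free energy is the same in 25, the reverse in none and too close to call in 5; the count takes in this pair too.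

When a further pair of the class is taken up, the estimate of the gap in free energy is the gap in electronic energy, to within 0.6 kcal/mol in eight cases of ten; the barriers themselves move at least twice as far: 4.7 kcal/mol in the median against 0.2 kcal/mol; the 0.6 kcal/mol comes from the spread of the gaps' moves and says nothing of the error of the harmonic treatment.

This pair's gap moves by 0.2 kcal/mol, within the allowance of 0.6 kcal/mol; the order of the two holds, with the phenyl member the lower in electronic energy as in free energy.

How often such an estimate holds was counted on some computed cases of the class; for further cases it may hold less often.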